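A: The structures as drawn: `C=CO[C@H:2]([CH:3]=[CH2:10])[O:5][c:1]1cc[cH:7][cH:8][cH:6]1>>C=CO/[CH:2]=[CH:3]\[CH2:10][C@@H:6]1[C:1](=[O:5])C=C[CH:7]=[CH:8]1`. In the reactant, C2 carries a hydrogen, a vinyloxy group, a vinyl group ending in C10, and O5, and O5 in turn sits on C1 of a benzene ring.

B: So C2 holds two oxygens. Which one does it lose?

A: O5, the phenoxy oxygen. The vinyloxy oxygen stays on C2 in the product.

B: And where does the other end of the chain go?

A: The methylene end C10 becomes bonded to C6, a ring carbon next to C1. Walk along the atoms: O5, C2, C3, C10, then across to C6, and through C1 to O5 again. Six atoms make up that path.

B: A Claisen rearrangement, then? Which bonds are involved along the chain?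

A: Yes. C6-C10 forms and O5-C2 breaks in the same step. In the vinyl part, C3-C10 drops to a single bond and C2-C3 rises to a double bond.

B: What becomes of the benzene ring?

A: C1-O5 rises to a double bond, so C1 becomes a ketone carbon. C6 bears a hydrogen and C10 in the product, and C6-C1 drops to a single bond. C6-C8 drops to a single bond as well, and C8-C7 rises to a double bond. The ring still has six atoms, now with a ketone and two carbon-carbon double bonds.

B: Where are the stereocentres?

A: C2 is one in the reactant. In the product C2 is a doubly bonded carbon and C6 is the stereocentre. The new double bond is drawn with the vinyloxy oxygen and C10 on the same side.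

B: What shape does the calculation find at the saddle point?

A: At the saddle point O5, C2, C3, C10, C6 and C1 form a six-membered ring in a boat, and C6-C8 and C8-C7 lie outside that ring.

B: How high is the barrier?

A: Energies are electronic, at B3LYP-D3(BJ)/def2-SVP; the barrier is counted from the minimum at the reactant end of the path; each number in a solvent rests on single points at the gas-phase geometries and is set against the gas phase; 0.5 kcal/mol or less counts as about the same. The calculation puts this rearrangement at a barrier of 33.8 kcal/mol in the gas phase.

B: For acetonitrile, the conductor-like model lowers the barrier by 1.9 kcal/mol; SMD lowers it by 1.5 kcal/mol.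

A: For toluene, the conductor-like model lowers the barrier by 1.0 kcal/mol; SMD lowers it by 0.8 kcal/mol.

B: In the conductor-like model the barrier comes out 0.9 kcal/mol lower in acetonitrile than in toluene.

A: By charge is meant the IAO charge. The labelled atoms are O5, C1, C2, C3, C6, C7, C8 and C10 as drawn, and at them C6-C10 forms, O5-C2 breaks, C1-O5, C2-C3 and C8-C7 rise to double bonds, and C6-C1, C3-C10 and C6-C8 drop to single bonds. Signs aside, the labelled atoms bear 0.12 e more charge at the transition state than at the reactant end of the path.

B: Of every 100 steps computed alike whose labelled atoms bear over 0.10 e more charge, signs aside, at the transition state, acetonitrile in the conductor-like model lowers the barrier in 64, leaves it about the same in 21 and raises it in 15: this step is one of the 64 with the lower barrier; in SMD acetonitrile lowers this step's barrier. For steps of this kind the more reliable ωB97M-V/def2-TZVP puts the gas-phase barrier about 6 kcal/mol higher than B3LYP-D3(BJ)/def2-SVP does, which would make it about 40 kcal/mol for this step.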